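The forecaster thought first of a water molecule adding in one event to the imine double bond through a ring of four atoms. The structures themselves say this much. The reactants are `N/C(C[N:8]=[CH2:5])=N\O` and `[OH2:7]`, and the product is the single molecule `N/C(C[N:8]([OH:7])[CH3:5])=N\O`. Between the two sides C5-H7 forms, N8-O7 forms and O7-H7 breaks, while C5-N8 drops to a single bond. The four reacting atoms H7, C5, N8 and O7 make up the ring at the saddle point. The group that carries the amino and oxime functions is joined to N8 through one methylene carbon.

The forecaster reasoned that the direction of addition runs against the usual polarity of an imine. It reasoned that a protic reagent would normally give its proton to nitrogen and its oxygen to carbon, whereas the opposite pairing was expected to cost energy. The forecaster judged a ring of four atoms a poor frame for handing over a hydrogen, so the barrier should come out very high in its view. The forecaster assumed that the distant substituent would matter only slightly. On the position of the saddle point, the forecaster argued that a strong bond and the imine pi bond would be traded for a carbon-hydrogen bond and a weak nitrogen-oxygen bond. From this it reasoned that the product should lie above the reactants and that the transition state would therefore be late. The forecaster pictured the new carbon-hydrogen contact as only moderately stretched beyond its final value, and it expected the nitrogen-oxygen contact to be somewhat stretched beyond a normal single bond.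

The geometry comes first. At the saddle point the calculation gives lengths of 1.25 Å for C5-H7 and 2.08 Å for N8-O7 and 1.46 Å for O7-H7 at the transition state. For the electronic description one convention is needed: the charges are IAO charges and the bond orders are of Wiberg's kind, in the IAO basis, at B3LYP-D3(BJ)/def2-SVP on the data set's geometries. On that footing the calculation gives a bond order of 0.56 for C5-H7 at the transition state and a bond order of 0.51 for N8-O7. The breaking bond of water shows a bond order of 0.30 for O7-H7, and the imine bond shows a bond order of 1.29 for C5-N8. Expressed as shares of the change between the two sides, C5-H7 stands at 59% of its change in bond order, and N8-O7 stands at 54% of its change in bond order. For the bond that breaks, O7-H7 stands at 67% of its change in bond order. As an average, the three forming and breaking bonds have made 60% of their change in bond order on average, and the calculation gives a synchronicity of 0.94 at the transition state. The charges in the ring are a charge of 0.27 e on H7 at the transition state, a charge of -0.66 e on O7 and a charge of -0.33 e on C5; the nitrogen carries a charge of -0.04 e on N8.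

The question of height needs a convention as well: the level is B3LYP-D3/TZVP in the gas phase and the energies are given in electronic energy, unless something else is named; a barrier is counted from the separate reactants, each as the data set optimised it on its own. The RGD1 data set reports no path followed from this saddle point at a DFT level; it assigned the saddle point to this reaction with a trained classifier; the energies, at B3LYP-D3/TZVP, are the set's own, and the bond orders and charges are ours, at B3LYP-D3(BJ)/def2-SVP on the set's geometries. What is shown below is to be read within those limits. The calculation gives a barrier of 73.0 kcal/mol in electronic energy at B3LYP-D3/TZVP in the gas phase (above the separate reactants, each as the data set optimised it on its own). Between the two sides it gives a reaction energy in electronic energy at B3LYP-D3/TZVP in the gas phase (between the molecules of the two sides, each as the data set optimised it on its own) that comes to 18.6 kcal/mol. For the back reaction the calculation gives a 54.4 kcal/mol reverse barrier in electronic energy at B3LYP-D3/TZVP in the gas phase (above the product as the data set optimised it on its own).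

The verdicts can now be taken item by item. On the height of the barrier: the blind forecast of 58.0 kcal/mol for the barrier in electronic energy at B3LYP-D3/TZVP in the gas phase (above the separate reactants, each as the data set optimised it on its own) was 15.0 kcal/mol too low. On the position of the saddle point: the blind forecast that the transition state would be late does not hold: this is a central transition state. On the bond from carbon to hydrogen: the blind forecast of 1.38 Å for C5-H7 at the transition state was 0.13 Å too long, which counts as a hit. On the bond from nitrogen to oxygen: the forecast of 1.68 Å for N8-O7 was 0.40 Å too short.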